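`C[Si](C)(C)[C:2]([CH:8]=[CH2:4])=[N+:9]=[N-:3]`

Which bonds have to be made and broken here? Start from C4-N3 and read the drawing: `C[Si](C)(C)[C:2]([CH:8]=[CH2:4])=[N+:9]=[N-:3]>>C[Si](C)(C)[C:2]1=[CH:8][CH2:4][N:3]=[N:9]1`. As drawn, from left to right, this step is a 1,5-electrocyclisation of a vinyldiazo compound to a 3H-pyrazole.

What do you have on the left? An open chain with the diazo unit on C2: N9 bears the formal plus charge, and N3, at the end of the chain, bears the formal minus charge. C2 also carries the trimethylsilyl group and the vinyl group, in which C8 has one hydrogen and C4, the methylene end, has two. What is new on the right? C4-N3 forms and joins the two ends of the chain. And what is gone? No bond breaks as drawn. C4-C8 drops to a single bond, C8-C2 rises to a double bond, and C2-N9 drops to a single bond. What have you got on the right, then? A five-membered ring of three carbons and two nitrogens, with no formal charges.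

Only the level of the energy changes: the geometries are those of B3LYP-D3(BJ)/def2-SVP; the comparison is of electronic energies in the gas phase; a reaction energy is the difference between the reactant and the product, each at its lowest located minimum. This step's reaction energy is -1.8 kcal/mol at B3LYP-D3(BJ)/def2-SVP and -9.3 kcal/mol at ωB97M-V/def2-TZVP, a shift of -7.5 kcal/mol. In this class, with 97 steps counted, the median shift is -6.7 kcal/mol, with eight of ten between -7.8 kcal/mol and -5.7 kcal/mol; among those counted, this step lies inside that span. With a further step of this class in hand, its reaction energy at B3LYP-D3(BJ)/def2-SVP less 6.7 kcal/mol stands for the one at ωB97M-V/def2-TZVP, with a margin of 1.1 kcal/mol, as far as that span reaches from the median; it is the shift's spread that the margin measures: how near either level comes to the true value is another matter. On this step: -1.8 kcal/mol less 6.7 kcal/mol gives -8.5 kcal/mol; the value computed at ωB97M-V/def2-TZVP is -9.3 kcal/mol, a gap of 0.8 kcal/mol, inside the margin.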